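`O=c1o[cH:8][cH:6][cH:9][cH:4]1.C1CC1[CH:5]=[CH2:1]>>O=C1O[C@@H:8]2[CH:6]=[CH:9][C@H:4]1[C@@H:5](C1CC1)[CH2:1]2`

`O=c1o[cH:8][cH:6][cH:9][cH:4]1.FC(F)(F)c1cccc([CH:5]=[CH2:1])c1>>O=C1O[C@@H:8]2[CH:6]=[CH:9][C@H:4]1[C@@H:5](c1cccc(C(F)(F)F)c1)[CH2:1]2`

As drawn, from left to right, either reaction is a Diels-Alder reaction of a 2-pyrone with an alkene.

The single change between the two structures is the group on C5: a cyclopropyl ring in the cyclopropyl member, a 3-(trifluoromethyl)phenyl ring in the 3-(trifluoromethyl)phenyl member. The pyrone is the same in both members, a six-membered ring of five carbons and one oxygen, with a carbonyl carbon beside the ring oxygen. C8 is bonded to that oxygen, C4 is bonded to the carbonyl carbon, and the chain C4, C9, C6, C8 completes the ring. The partner is an alkene, C5-C1, with C1 as its methylene end and C5 bearing the group. In both reactions two bonds form: C4-C5 forms at one end of the pyrone chain, and C8-C1 forms at the other. No bond breaks as drawn. C4-C9 and C6-C8 drop to single bonds, C9-C6 rises to a double bond, and C5-C1 drops to a single bond. The changed group sits directly on C5, an atom of a new bond. In the 3-(trifluoromethyl)phenyl member, the trifluoromethyl group sits on the ring carbon two positions away from the one bonded to C5. Each product is a bicyclic lactone with bridgeheads C4 and C8, joined by three two-atom bridges: the carbonyl carbon with the oxygen, the double bond C9-C6, and C5-C1, with the group on C5.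

The geometries come from B3LYP-D3(BJ)/def2-SVP for both kinds of energy, the harmonic frequencies from the same level; every barrier below is computed at B3LYP-D3(BJ)/def2-SVP in the gas phase; a barrier means, for both members, the height above the separated molecules; no lower barrier is named where the two lie within 1.0 kcal/mol; 298.15 K and 1 atm, ideal gas, are the conditions of the free energies; two freely moving molecules have become one body at the saddle point, which trades translation and rotation for vibration, and the free energy counts this trade where the electronic energy does not.

For the cyclopropyl member the barrier in electronic energy is 16.4 kcal/mol, for the 3-(trifluoromethyl)phenyl member it is 13.2 kcal/mol; the 3-(trifluoromethyl)phenyl member's is the lower by 3.2 kcal/mol.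

In free energy the barrier is 31.0 kcal/mol for the cyclopropyl member and 28.1 kcal/mol for the 3-(trifluoromethyl)phenyl member, a gap of 2.9 kcal/mol with the 3-(trifluoromethyl)phenyl member as the lower.

With the change of the kind of energy the cyclopropyl member's barrier moves by +14.6 kcal/mol and the 3-(trifluoromethyl)phenyl member's by +14.9 kcal/mol; the gap between the two, counted as the 3-(trifluoromethyl)phenyl member's barrier less the cyclopropyl member's, changes from -3.2 kcal/mol to -2.9 kcal/mol, by 0.3 kcal/mol.

Across 178 counted pairs of 125 reactions in this class, the same change of the kind of energy moves a barrier by 15.0 kcal/mol in the median and a pair's gap by 0.4 kcal/mol, sizes without sign; eight of ten gaps move by 0.7 kcal/mol or less; 128 of the pairs have a gap that is called in electronic energy: in free energy the order is kept in 116 of these, turned round in 1 and too close to call in 11; the count holds this pair too.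

As for a further pair of this class, take the gap in electronic energy as the estimate of the gap in free energy, usually to within 0.7 kcal/mol; against a gap's 0.4 kcal/mol, a barrier's own median move is 15.0 kcal/mol: twice as much or more; none of these numbers says how accurate the harmonic treatment is.

Here the gap moves by 0.3 kcal/mol and so lies within the 0.7 kcal/mol that eight of ten keep; and the order stands: the lower barrier is the 3-(trifluoromethyl)phenyl member's in electronic energy and in free energy.

How often such an estimate holds was counted on some computed cases of the class; for further cases it may hold less often.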